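What the forecaster could see was the drawing of the step, with the bonds that change marked, along with the level and the medium of the calculation; what it could not see was any number from that calculation. The reaction as drawn is `CO[c:7]1oc(=O)[cH:1][cH:3][cH:6]1.FC(F)(F)[C:8]#[CH:4]>>CO[C@:7]12OC(=O)[C@H:1]([CH:3]=[CH:6]1)[CH:4]=[C:8]2C(F)(F)F`. As drawn, from left to right, this step is a Diels-Alder reaction of a 2-pyrone with an alkyne. Partner A is `CO[c:7]1[cH:6][cH:3][cH:1]c(=O)o1`, which bears C1, C3, C6 and C7, and partner B is `[CH:4]#[C:8]C(F)(F)F`, which bears C4 and C8.

In partner A a six-membered ring holds the ring oxygen, the carbonyl carbon and four further carbons in the sequence C1, C3, C6, C7. C1 is bonded to the carbonyl carbon, and C7 carries the methoxy group and the ring oxygen. In partner B, C8 carries the trifluoromethyl group and C4 carries a hydrogen. Two bonds form, C1-C4 and C7-C8, and C1 and C7 become the bridgeheads of a bicycle. C3-C6 rises to a double bond, C1-C3 and C6-C7 drop to single bonds, and the triple bond of partner B ends up as a ring double bond.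

The forecaster reasoned that the methoxy group on C7 would push electron density through the four-carbon unit and make C1 the most nucleophilic carbon. It reasoned that the trifluoromethyl group would withdraw from C8 and leave C4 as the electrophilic site. The forecaster concluded that C1-C4 would be clearly the shorter new bond at the transition state. It expected C7-C8, between two substituted carbons with weaker orbital matching, to stay long. For the barrier, the forecaster argued that an alkyne would be a sluggish partner and that partner A would have to give up some delocalization. It expected the trifluoromethyl group to lower the acceptor orbital only in part. The forecaster reasoned that the methoxy group would raise the donor orbital and help. The forecaster judged these effects together in one estimate of the barrier above the complex. It reasoned that both bonds would be partial and that the ring would lie between pyrone and bicycle in shape. The forecaster concluded that the transition state would be central.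

The computed saddle point carries a single imaginary frequency of 455i cm-1. Its geometry has C1-C4 at 2.10 Å at the transition state. The forecast of 2.15 Å for C1-C4 came out 0.05 Å too long, which counts as a hit. The other forming bond appears as C7-C8 at 2.35 Å; the forecast of 2.55 Å for C7-C8 came out 0.20 Å too long. In the motion across the saddle, C1-C4 makes up 60% of the stretching of the two forming bonds in the imaginary mode, and C7-C8 makes up 40% of the stretching of the two forming bonds in the imaginary mode. The product structure has C1-C4 at 1.52 Å at the product end of the path and C7-C8 at 1.54 Å.

For the energies, unless something else is named, an energy here is an electronic energy at ωB97M-V/def2-TZVP on geometries from B3LYP-D3(BJ)/def2-SVP in the gas phase, and a barrier is counted from the complex of the two partners. The step as a whole carries a reaction energy of -33.1 kcal/mol in electronic energy between the minima at the two ends of the path at ωB97M-V/def2-TZVP//B3LYP-D3(BJ)/def2-SVP in the gas phase. On the frontier orbitals of the two partners, the gap from the HOMO of partner B to the LUMO of partner A at B3LYP-D3(BJ)/def2-SVP, 7.5 eV, is larger than the gap from the HOMO of partner A to the LUMO of partner B at B3LYP-D3(BJ)/def2-SVP, 5.7 eV. The energy of the saddle point divides into the cost of deforming each partner and the attraction between them. The 17.4 kcal/mol of electronic energy to distort partner A, the 17.3 kcal/mol of electronic energy to distort partner B and the electronic interaction energy of -19.9 kcal/mol between them add up to the barrier of 14.8 kcal/mol in electronic energy above the separated molecules at B3LYP-D3(BJ)/def2-SVP in the gas phase. Returning to the complex as the starting point, the calculation arrives at a barrier of 25.1 kcal/mol in electronic energy above the complex of the two partners at ωB97M-V/def2-TZVP//B3LYP-D3(BJ)/def2-SVP in the gas phase. The blind forecast of 22.0 kcal/mol for the barrier in electronic energy above the complex of the two partners at ωB97M-V/def2-TZVP//B3LYP-D3(BJ)/def2-SVP in the gas phase came out 3.1 kcal/mol too low.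

How far the bonds have come at the saddle point needs a measure: the bond orders are of Wiberg's kind, in the IAO basis and the charges are IAO charges, at B3LYP-D3(BJ)/def2-SVP. Between the partners, partner A has given up 0.17 e of charge at the transition state, and partner B has taken up 0.17 e of charge at the transition state. The forming bonds show a bond order of 0.40 for C1-C4 at the transition state and a bond order of 0.24 for C7-C8. Within the ring of partner A the optimised structure has a bond order of 1.52 for C3-C6, a bond order of 1.31 for C1-C3 and a bond order of 1.26 for C6-C7. Partner B contributes a bond order of 2.40 for C4-C8. In terms of progress, C1-C4 stands at 41% of its change in bond order, and C7-C8 stands at 26% of its change in bond order. The two forming bonds have made 33% of their change in bond order on average; the blind forecast that the transition state would be central does not hold: the saddle point is early.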